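`FC(F)(F)/[N:4]=[CH:5]/[O:9][c:6]1ccccc1`

Start with what is drawn: N4 carries the trifluoromethyl group and is double-bonded to C5, C5 carries one hydrogen and O9, and O9 is bonded to C6 of an otherwise unsubstituted phenyl ring. The whole step: `FC(F)(F)/[N:4]=[CH:5]/[O:9][c:6]1ccccc1>>FC(F)(F)[N:4]([CH:5]=[O:9])[c:6]1ccccc1`. Reading across, C6-N4 forms and C6-O9 breaks, so the ring ends up on N4 instead of O9. C5-N4 drops to a single bond and O9-C5 rises to a double bond.

The step drawn here, read from left to right, is a Chapman rearrangement.

The forecaster pictured a nucleophilic aromatic substitution, with C6 partly bonded to N4 and O9 at the saddle point. It reasoned that the bare phenyl ring would stabilise the negative charge on the ring poorly. It thought the trifluoromethyl group would make N4 a weak nucleophile. It also expected an awkward angle of attack at C6. It expected no polar medium to help the charge-separated saddle point. For the other end of the step, the forecaster reasoned that the carbon-oxygen double bond of the product would be stronger than the carbon-nitrogen double bond of the reactant. It expected the nitrogen lone pair to delocalise into the carbonyl as a further gain. It thought the trifluoromethyl group would weaken that delocalisation and three substituents on N4 would trim the gain.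

Now the energies. Unless something else is named, an energy here is an electronic energy at ωB97M-V/def2-TZVP on geometries from B3LYP-D3(BJ)/def2-SVP in the gas phase, and a barrier is counted from the reactant at its lowest located minimum.

The calculation gives the step a barrier of 50.0 kcal/mol in electronic energy above the reactant at its lowest located minimum at ωB97M-V/def2-TZVP//B3LYP-D3(BJ)/def2-SVP in the gas phase. The blind forecast of 44.0 kcal/mol for the barrier in electronic energy above the reactant at its lowest located minimum at ωB97M-V/def2-TZVP//B3LYP-D3(BJ)/def2-SVP in the gas phase lies 6.0 kcal/mol under the calculated value.

Now up the ladder of energy kinds. First on it comes a barrier of 48.0 kcal/mol in electronic energy with zero-point energy above the reactant at its lowest located minimum at ωB97M-V/def2-TZVP//B3LYP-D3(BJ)/def2-SVP in the gas phase. Then comes a barrier of 48.0 kcal/mol in enthalpy above the reactant at its lowest located minimum at ωB97M-V/def2-TZVP//B3LYP-D3(BJ)/def2-SVP in the gas phase.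

The free energy of activation is the free-energy difference between the saddle point and the reactant, the quantity that enters the rate of the step.

The step has a barrier of 48.4 kcal/mol in free energy (harmonic, 1 atm) above the reactant at its lowest located minimum at ωB97M-V/def2-TZVP//B3LYP-D3(BJ)/def2-SVP in the gas phase. Swapping the standard state brings a barrier of 48.4 kcal/mol in free energy (harmonic, 1 M) above the reactant at its lowest located minimum at ωB97M-V/def2-TZVP//B3LYP-D3(BJ)/def2-SVP in the gas phase. Swapping the treatment of low modes brings a barrier of 48.3 kcal/mol in free energy (low modes after Grimme, 1 atm) above the reactant at its lowest located minimum at ωB97M-V/def2-TZVP//B3LYP-D3(BJ)/def2-SVP in the gas phase. The remaining combination is a barrier of 48.3 kcal/mol in free energy (low modes after Grimme, 1 M) above the reactant at its lowest located minimum at ωB97M-V/def2-TZVP//B3LYP-D3(BJ)/def2-SVP in the gas phase.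

The zero of the count can move too, and then the step shows a barrier of 50.0 kcal/mol in electronic energy above the minimum at the reactant end of the path at ωB97M-V/def2-TZVP//B3LYP-D3(BJ)/def2-SVP in the gas phase.

Where does the step lead? It ends at a reaction energy in electronic energy between the minima at the two ends of the path at ωB97M-V/def2-TZVP//B3LYP-D3(BJ)/def2-SVP in the gas phase that comes to -11.5 kcal/mol. The path also shows a reaction energy in electronic energy between the minima at the two ends of the path at B3LYP-D3(BJ)/def2-SVP in the gas phase that comes to -13.4 kcal/mol. The calculation adds a reaction energy in electronic energy between the separate, relaxed molecules of the two sides at ωB97M-V/def2-TZVP//B3LYP-D3(BJ)/def2-SVP in the gas phase that comes to -11.3 kcal/mol. The blind forecast of -18.0 kcal/mol for the reaction energy in electronic energy between the separate, relaxed molecules of the two sides at ωB97M-V/def2-TZVP//B3LYP-D3(BJ)/def2-SVP in the gas phase lies 6.7 kcal/mol under the calculated value.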